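I start from the drawing: `CNC(=O)[C@@H]1C[C@@H:1]2[C:2](C(=O)OC)=[CH:6][C@H:5]1[C:3](=O)[O:7]2>>CNC(=O)[C@@H]1C[CH:1]=[C:2](C(=O)OC)[CH:6]=[CH:5]1.O=[C:3]=[O:7]`. The ester group sits on C2, and C2 carries the double bond to C6. C1 carries the ring oxygen O7, and C5 carries the carbonyl carbon C3. C3 and O7 are joined, so they form a bridge between C1 and C5. The amide group stands on the ring carbon next to C5, and a methylene links that carbon to C1. The step drawn here, read from left to right, is a retro-Diels-Alder loss of carbon dioxide from the bicyclic adduct of a 2-pyrone and an alkene.

I commit to the bookkeeping. Two bonds must break: C5-C3 and C1-O7. C5-C6 rises to a double bond, and so does C2-C1. C6-C2 drops to a single bond. O7-C3 rises to a double bond. The bridge leaves as carbon dioxide, and the six-membered ring stays as a diene carrying the ester group.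

Now the expectation from the structures alone. The forecaster pictured one concerted but asynchronous event. The forecaster reasoned that the ester group on C2 would delocalise partial charge or radical character away from C1 and C5, which is mistaken for C1: the ester sits on the middle carbon of the allyl unit C1-C2-C6, and can give such help only to C5. On the forecaster's reasoning, that help should trim the barrier a little. The forecaster judged the step clearly downhill in electronic energy. It reasoned that carbon dioxide with its strong carbonyl pi bonds would outweigh the bonds lost. The ester group conjugated to the new diene should add some drive.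

I need numbers now, and one convention covers them: the level is ωB97M-V/def2-TZVP//B3LYP-D3(BJ)/def2-SVP in the gas phase and the energies are given in electronic energy, unless something else is named; a barrier is counted from the reactant at its lowest located minimum. How high is the climb? The calculation finds a barrier in electronic energy above the reactant at its lowest located minimum at ωB97M-V/def2-TZVP//B3LYP-D3(BJ)/def2-SVP in the gas phase that comes to 37.3 kcal/mol. The blind forecast of 31.0 kcal/mol for the barrier in electronic energy above the reactant at its lowest located minimum at ωB97M-V/def2-TZVP//B3LYP-D3(BJ)/def2-SVP in the gas phase came out 6.3 kcal/mol too low.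

I hold the geometries fixed and change only the method. With the saddle point and the minima on both sides kept as optimised at B3LYP-D3(BJ)/def2-SVP, the barrier in electronic energy above the reactant at its lowest located minimum in the gas phase comes to 30.6 kcal/mol at B3LYP-D3(BJ)/def2-SVP, 30.1 kcal/mol at B3LYP-D3(BJ)/6-31G(d), 28.3 kcal/mol at B3LYP-D3(BJ)/def2-TZVP, 34.8 kcal/mol at ωB97X-D/6-311+G(d,p) and 37.3 kcal/mol at ωB97M-V/def2-TZVP. I take the shifts one by one. Set against B3LYP-D3(BJ)/def2-SVP, B3LYP-D3(BJ)/6-31G(d)//B3LYP-D3(BJ)/def2-SVP moves the barrier, counted from the reactant at its lowest located minimum, by 0.5 kcal/mol, which counts as about the same, both in electronic energy in the gas phase. Next, set against B3LYP-D3(BJ)/def2-SVP, B3LYP-D3(BJ)/def2-TZVP//B3LYP-D3(BJ)/def2-SVP lowers the barrier, counted from the reactant at its lowest located minimum, by 2.3 kcal/mol, both in electronic energy in the gas phase. Then, set against B3LYP-D3(BJ)/def2-SVP, ωB97X-D/6-311+G(d,p)//B3LYP-D3(BJ)/def2-SVP raises the barrier, counted from the reactant at its lowest located minimum, by 4.2 kcal/mol, both in electronic energy in the gas phase.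

Where does the step lead? The path shows a reaction energy in electronic energy between the minima at the two ends of the path at B3LYP-D3(BJ)/def2-SVP in the gas phase that comes to -8.5 kcal/mol. It also carries a reaction energy in electronic energy between the minima at the two ends of the path at ωB97M-V/def2-TZVP//B3LYP-D3(BJ)/def2-SVP in the gas phase that comes to -6.4 kcal/mol. The separated products give a reaction energy in electronic energy between the separate, relaxed molecules of the two sides at ωB97M-V/def2-TZVP//B3LYP-D3(BJ)/def2-SVP in the gas phase that comes to -2.9 kcal/mol. The blind forecast of -14.0 kcal/mol for the reaction energy in electronic energy between the separate, relaxed molecules of the two sides at ωB97M-V/def2-TZVP//B3LYP-D3(BJ)/def2-SVP in the gas phase came out 11.1 kcal/mol too low.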